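The drawing comes first: `s1nc2cc([C:9]#[CH:2])c(cc2n1)N.[N:7](=[N+:3]=[N-:8])Cc1ccc(cc1)F>>c1(C[n:7]2[n:3][n:8][c:9]([cH:2]2)-c2c(N)cc3c(nsn3)c2)ccc(F)cc1`. The substrate is a benzene ring fused to a five-membered ring of two nitrogens, a sulfur and two shared carbons. On neighbouring carbons of the benzene ring stand an amino group and an alkyne. In the alkyne, C9 sits on the arene and C2 carries the hydrogen. The fluorobenzyl azide has a chain of three nitrogens: N7 sits on the methylene group, N3 stands in the middle and N8 is at the tip. On the right, the new bond C2-N7 forms, and so does the new bond C9-N8. The product carries a new five-membered ring that links the arene to the fluorobenzyl group.

The reaction is a cycloaddition of an azide to a terminal alkyne that gives the 1,4-triazole.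

The forecaster saw the structures, the bonds that change, the method and what was asked, but no number. The forecaster reasoned that the alkyne would have to bend and the azide lose its linearity with no metal to assist. It expected that distortion cost to be the main source of the barrier. The forecaster judged that the fused thiadiazole ring and the amino group would pull the arene in opposite directions and polarise the alkyne only modestly. It thought conjugation of the aryl group with the alkyne would ease the bent transition state slightly. The forecaster expected a barrier a little below that of a simple alkyl alkyne. The forecaster assumed the fluorobenzyl group would behave like an ordinary alkyl substituent on the azide.

For the two forming bonds, the forecaster reasoned that the unhindered tip nitrogen N8 would bond more readily, and it expected a shorter C9-N8 distance. It reasoned that the aryl group on C9 would work against this only weakly. The forecaster thought N7 less accessible and its lone pair less suitably oriented, so it expected C2-N7 to remain slightly longer.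

Now for the calculation. The energies and coordinates were taken from OrbMol v2 (a neural network potential). The potential aims to copy ωB97M-V/def2-TZVPD. A small network taught on like steps at the potential's target DFT level corrected geometries and energies alike. The measure is gas-phase electronic energy, from the separate molecules.

How high is the step? The calculation arrives at an activation barrier of 19.7 kcal/mol. The blind guess of 19.0 kcal/mol for the barrier came out 0.7 kcal/mol too low. Across the drawn equation there is a reaction energy that comes to -76.0 kcal/mol between the separated, relaxed molecules of both sides. The barrier comes from one initial conformer.

Next come the bonds themselves. The charges and the Wiberg bond orders come from GFN2-xTB. The saddle point has a bond order of 2.52 for C2-C9 at the transition state in the old alkyne link. The azide chain there shows a bond order of 1.46 for N7-N3 and a bond order of 2.09 for N3-N8. The two new links show a bond order of 0.28 for C2-N7 and a bond order of 0.23 for C9-N8.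

Distances give the same new links in ångströms. The product has C2-N7 measuring 1.35 Å at the end of the path and a C9-N8 distance of 1.36 Å at the end of the path. The optimised saddle point has C2-N7 of length 2.09 Å. The guess of 2.18 Å for C2-N7 lay 0.09 Å too long. C9-N8 at the saddle, 2.21 Å, is longer than C2-N7, 2.09 Å. The blind forecast of 2.08 Å for C9-N8 in the transition state was 0.13 Å too short. The drawing leaves out a hydrogen bond from a hydrogen on nitrogen to N8, present at the end.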